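`C1COC([C:9]2(C3OCCO3)[N:1]=[N:8][CH2:5][S:3]2)O1`

Start at C9, the ring carbon that carries two dioxolane rings, each attached through the carbon standing between its two oxygens. C9 bears no hydrogen. Its neighbours in the central ring are N1 and S3. Across the sulfur lies C5, a methylene carbon with two hydrogens, bonded to S3 and N8. The step as drawn is `C1COC([C:9]2(C3OCCO3)[N:1]=[N:8][CH2:5][S:3]2)O1>>C1COC([C-:9](C2OCCO2)[S+:3]=[CH2:5])O1.[N:1]#[N:8]`. The step drawn here, read from left to right, is a loss of dinitrogen from a 2,5-dihydro-1,3,4-thiadiazole to a reactive thiocarbonyl ylide, which goes on to a thiirane in the Barton-Kellogg olefination.

The starting material `C1COC([C:9]2(C3OCCO3)[N:1]=[N:8][CH2:5][S:3]2)O1` has a central five-membered ring of three kinds of atom: two carbons, two nitrogens and one sulfur. N1 and N8 are joined by a double bond, the one double bond in that ring. Two bonds break in this step: C5-N8 and N1-C9. With both gone the ring is open, and the pair N1 and N8 leaves as a separate molecule, `[N:1]#[N:8]`. N8-N1 rises to a triple bond. What stays behind is `[CH2:5]=[S+:3][C-:9](C1OCCO1)C1OCCO1`, an open chain of C5, S3 and C9. C5-S3 rises to a double bond, and C5 is now a methylene end. S3 now bears a formal positive charge. C9 bears a formal negative charge, on a carbon with three bonds, one to S3 and one to each dioxolane ring. The starting material carries no formal charge on any atom.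

In this class one molecule passes through the saddle point; level, geometries and harmonic frequencies: B3LYP-D3(BJ)/def2-SVP; an ideal gas, 298.15 K, 1 atm; barriers count from the reactant at its lowest located minimum. Zero-point energy, thermal enthalpy and entropy all change on the way up; the first two changes, and minus the temperature times the third, make the electronic barrier a free energy of activation. In electronic energy the barrier is 31.5 kcal/mol, in free energy 29.6 kcal/mol: this step's correction comes to -1.9 kcal/mol. In the 36 steps counted for this class the median correction is -2.4 kcal/mol, four in five from -3.5 kcal/mol to -1.8 kcal/mol; this step's correction lies inside that range. With only the electronic barrier of a further step in hand: take off 2.4 kcal/mol, keep 1.1 kcal/mol as margin; at least four of five counted steps lay inside. Here: 29.1 kcal/mol with the median correction, 29.6 kcal/mol by the calculation: 0.5 kcal/mol apart, inside the margin.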